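`O=C(Oc1ccc(Cl)c(Cl)c1)c1cccc([CH:2]=[O:4])n1.[IrH+:5]1<-2<-3<-4<-5(<-[cH]6[cH-]5[cH]2[cH]3[cH]46)<-[NH2:6]CC[N:1]1S(=O)(=O)C>>O=C(Oc1ccc(Cl)c(Cl)c1)c1cccc([CH2:2][OH:4])n1.[Ir+:5]<-1<-2<-3<-45(<-[cH]6[cH]1[cH-]4[cH]2[cH]63)[NH:6]CC[N:1]5S(C)(=O)=O`

Read from the chlorinated phenyl ring, the start runs through the oxygen of an ester to its carbonyl carbon, which sits on a pyridine ring. The pyridine carbon on the other flank of the ring nitrogen carries the aldehyde group C2-O4. On the metal partner, H5 sits on Ir5 and H6 on N6, a nitrogen of the chelate ring closed through N1. At the start Ir5 carries cyclopentadienyl and a mesylated ethylenediamine. The charges drawn on the metal and on its ring cancel, and the complex is neutral. What happens here is the reduction of a carbonyl group by an iridium hydride and the amine bound beside it. In the drawing C2-H5 and O4-H6 form while Ir5-H5 and N6-H6 break. Coordinates and energies rest on OrbMol v2, which is a neural network potential. The two drawn molecules form one complex at the start and at the end.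

The forecaster had the drawing, the kind of step, the method and a note on the starting form, but no number. The forecaster read the start as a filled-shell metal hydride with an acidic proton on the chelate nitrogen, and pictured a concerted outer-sphere transfer through the ring of Ir5, H5, C2, O4, H6 and N6. It judged C2 very electrophilic, an unhindered aldehyde carbon on an electron-poor pyridine drained further by the chlorinated aryl ester, and took the hydride to move easily. A metal made less electron-rich by its bare ring and the sulfonyl amide would give up hydride less readily, it reasoned, yet H6 would turn more acidic, and an attractive contact between the pyridine ring and the ring ligand would help a little. It expected a hydrogen bond from H6 to O4, probably present in the starting minimum, to add only slightly, and it put the barrier low. The saddle point was pictured as fairly early and asynchronous, with the hydride leading, the proton following late, and H5 still far from C2. For the energy change, the forecaster weighed the lost metal hydride against the reduced aldehyde and an amido product helped by nitrogen lone-pair donation and probably by a hydrogen bond from the alcohol to N6, and settled on a step slightly uphill.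

At the transition state the hydride lies nearer to carbon than to the metal but still bridges both, and the proton is on the move. Ir5-H5 is 1.58 Å before the step and 1.97 Å at the saddle point; C2-H5 is 1.19 Å at the saddle and 1.09 Å after the step. N6-H6 moves from 1.02 Å before the step to 1.15 Å in the transition structure; O4-H6 is 0.98 Å after the step. No length is given for O4-H6 at the saddle, where the method is less sure. The angle Ir5-H5-C2 is 144° at the saddle. At the saddle point O4-C2 comes to 1.32 Å; it is 1.21 Å before the step and 1.41 Å after the step. Before the step Ir5-N6 is 2.14 Å, at the saddle point 2.09 Å, after the step 1.98 Å; Ir5-N1 goes from 2.09 Å through 2.03 Å at the transition state to 1.99 Å. In the arrangement computed, the aromatic ring on C2 faces the ring ligand of Ir5. OrbMol v2 aims to copy ωB97M-V/def2-TZVPD, and a small network taught at this level on similar steps corrected its electronic energies. Zero-point energy is not part of the electronic energies, while a hydrogen moves in this step. Energies are gas-phase electronic energy, counted from the first minimum. The path passes through a saddle point 16.4 kcal/mol above the start. Only one starting arrangement and conformer of the partners was followed. Counted from the start, the final form is 2.3 kcal/mol lower. The end form then needs 18.7 kcal/mol for the reverse step. Set against these values, the forecast reads as follows. The forecast of 7.0 kcal/mol for the barrier lay 9.4 kcal/mol too low. For the end minus the start the guess was 1.0 kcal/mol, 3.3 kcal/mol too high. For C2-H5 at the saddle the forecast stood at 1.58 Å, 0.39 Å too long; for Ir5-H5 at the saddle the forecast stood at 1.73 Å, 0.24 Å too short.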